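The bonds to be made, and those that change in order, are named by the atom labels of the reaction as drawn: `Cc1cccc([C:6]#[N+:1][S-:2])c1.OC[C:3]#[CH:7]>>Cc1cccc(-[c:6]2[n:1][s:2][cH:7][c:3]2CO)c1`. The step drawn here, read from left to right, is a 1,3-dipolar cycloaddition of a nitrile sulfide to an alkyne. Two bonds have to be made, C6-C3 and S2-C7. Nothing in the drawn structures has to be broken: the atom pairs C6-N1 and C3-C7 stay bonded, each drawn as a triple bond on the left and as a ring bond on the right. The nitrile sulfide `Cc1cccc([C:6]#[N+:1][S-:2])c1` holds a chain of three atoms, C6, N1 and S2. C6 is triply bonded to N1, N1 carries a formal positive charge, and S2, singly bonded to N1, carries a formal negative charge, which leaves the molecule neutral overall. Beyond the chain, C6 bears a six-membered benzene ring, and that ring carries a methyl group meta to C6. The alkyne `[CH:7]#[C:3]CO` has its triple bond between C3 and C7. C7 is the terminal carbon and bears one hydrogen; C3 bears a methylene group that carries a hydroxyl group. The two ends of the chain of the nitrile sulfide pair with the two alkyne carbons: C6 with C3, the carbon bearing the substituent, and S2 with C7, the carbon bearing the hydrogen. The methyl and hydroxyl groups stand outside the list of bonds that change. What is new in the product `Cc1cccc(-[c:6]2[n:1][s:2][cH:7][c:3]2CO)c1` is a five-membered ring of C6, N1, S2, C7 and C3, an isothiazole, in which C6 bears the aryl group, C3 the hydroxymethyl group and C7 its hydrogen, while N1 and S2 are now uncharged ring atoms. In this class two molecules meet at the saddle point; level, geometries and harmonic frequencies: B3LYP-D3(BJ)/def2-SVP, gas phase; both barriers count from the separated molecules. The energy that vibrations keep at absolute zero, the zero-point energy, differs between starting point and saddle point: that difference is added. A correction of +0.6 kcal/mol leads from 7.1 kcal/mol in electronic energy to 7.7 kcal/mol with zero-point energy. 337 reactions counted for the class: a median correction of +0.5 kcal/mol, four in five between +0.3 kcal/mol and +0.8 kcal/mol. For a further reaction of the class: its electronic barrier plus 0.5 kcal/mol, margin 0.3 kcal/mol: enough in at least four of five counted reactions. Here: 7.6 kcal/mol by the sum, 7.7 kcal/mol by the calculation: 0.1 kcal/mol apart, inside the margin.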